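`CC(=O)/[CH:9]=[N+:8](\C)[CH2-:3].N#CC[CH:4]=[CH2:7]`

Start with the drawn ylide, `CC(=O)/[CH:9]=[N+:8](\C)[CH2-:3]`, the same in all four members. C9 carries the acetyl group and one hydrogen, N8 carries a methyl group and the formal plus charge, and C3 is a bare methylene end with the formal minus charge. The partner is a monosubstituted alkene: C7 is its terminal methylene and C4 bears the group that varies. Reaction of the cyanomethyl member as the template: `CC(=O)/[CH:9]=[N+:8](\C)[CH2-:3].N#CC[CH:4]=[CH2:7]>>CC(=O)[C@H:9]1[N:8](C)[CH2:3][C@H:4](CC#N)[CH2:7]1`. C9-C7 forms and C3-C4 forms in the same step, and C7-C4 and C9-N8 each drop to a single bond. So the acetyl-bearing carbon meets the bare alkene end, and the bare ylide end meets the substituted alkene carbon. The product, here `CC(=O)[C@@H]1C[C@@H](CC#N)CN1C`, is a five-membered ring holding the nitrogen, with the acetyl group and the varied group on ring carbons.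

The four alkenes are `[CH2:7]=[CH:4]CC#N` (cyanomethyl), `[CH2:7]=[CH:4]C(F)(F)F` (trifluoromethyl), `[CH2:7]=[CH:4]C` (methyl) and `[CH2:7]=[CH:4][Se]C` (methylseleno). Three of the groups attach to C4 through carbon, and the methylseleno group attaches through selenium. In the cyanomethyl member a methylene stands between C4 and the cyano group. In the trifluoromethyl member the three fluorines sit on the carbon bonded to C4.

The forecaster reasoned that the ylide would mainly donate electrons into the alkene. The barrier should then fall as the group on C4 makes the alkene a better acceptor. The forecaster expected that the trifluoromethyl member would sit lowest, with a strong inductive pull directly on C4. The forecaster judged that the methylseleno group would polarise the alkene strongly and that it would stabilise a partial charge of either sign at C4, and it expected that this member would come next. The cyano group should act only inductively through the methylene, and the forecaster expected that the cyanomethyl member would come third. The methyl group should offer no charge stabilisation to the dipole, and the forecaster expected that the methyl member would have the highest barrier.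

Energies now. Energies are given in electronic energy at ωB97M-V/def2-TZVP//B3LYP-D3(BJ)/def2-SVP in the gas phase, unless something else is named, and a barrier is counted from the separated molecules. Concerning the sequence, the blind forecast that the barriers would rise in the order the trifluoromethyl member, the methylseleno member, the cyanomethyl member and the methyl member holds as far as the calculation tells them apart: in rising order of the barrier in electronic energy above the separated molecules at ωB97M-V/def2-TZVP//B3LYP-D3(BJ)/def2-SVP in the gas phase: the trifluoromethyl member, -1.2 kcal/mol; the cyanomethyl member, 2.0 kcal/mol, and the methylseleno member, 3.0 kcal/mol, about the same; the methyl member, 5.0 kcal/mol. The series covers a range of 6.2 kcal/mol between the lowest and the highest value of the barrier in electronic energy above the separated molecules at ωB97M-V/def2-TZVP//B3LYP-D3(BJ)/def2-SVP in the gas phase in the series.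

Next, the geometry of the saddle points. Bond orders are Wiberg bond orders in the IAO basis and charges are IAO charges, at B3LYP-D3(BJ)/def2-SVP. How far along are the bonds there? The transition state is early in all four members. Take the bond to the varied carbon. In rising order of the length of C3-C4 at the transition state: the methyl member, 2.27 Å; the cyanomethyl member, 2.33 Å, and the methylseleno member, 2.34 Å, about the same; the trifluoromethyl member, 2.39 Å. Does the barrier go along with this distance?

Among the four members, in every pair that differs in both, the lower barrier in electronic energy above the separated molecules at ωB97M-V/def2-TZVP//B3LYP-D3(BJ)/def2-SVP in the gas phase goes with the longer C3-C4 distance at the transition state.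

On to the other forming bond, C9-C7. In rising order of the length of C9-C7 at the transition state: the methylseleno member, 2.38 Å, and the cyanomethyl member, 2.39 Å, and the trifluoromethyl member, 2.39 Å, about the same; the methyl member, 2.45 Å. Pairing the two distances inside a member, C3-C4 at the transition state of the methyl member, 2.27 Å, is shorter than C9-C7, 2.45 Å. Next comes the trifluoromethyl member: C9-C7 at the transition state of the trifluoromethyl member, 2.39 Å, and C3-C4, 2.39 Å, are about the same, and at the transition state of the trifluoromethyl member, C3-C4 and C9-C7 are about equally far along.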